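Which bonds have to be made and broken in `C/[C:8]([CH3:5])=[CH:4]/[CH:7]=[N:1]/c1ccc(C#N)cc1>>C[C:8](=[CH2:5])/[CH:4]=[CH:7]\[NH:1]c1ccc(C#N)cc1`? H5-N1 forms and H5-C5 breaks, so H5 leaves the methyl carbon C5 and ends up on N1. Now walk along the chain between those two atoms: C5-C8 rises to a double bond, C8-C4 drops to a single bond, C4-C7 rises to a double bond and C7-N1 drops to a single bond. N1 keeps its benzene ring with the cyano group throughout. What kind of step is that?

The step drawn here, read from left to right, is a [1,5] sigmatropic shift of hydrogen from a methyl group, cis to the imine carbon and facing the lone pair of nitrogen, to the nitrogen of a 1-azadiene, giving a dienamine.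

Now to the structures behind the numbers. The saddle point and the minima on both sides were optimised at B3LYP-D3(BJ)/def2-SVP in the gas phase, and every other level you meet today is a single point on those geometries. Three questions are open for you. How high is the barrier for carrying H5 across from C5 to N1? What is the reaction energy of the step? And how far does each number differ from one level to another?

Before any energy, a word on the ground rules: the level is B3LYP-D3(BJ)/def2-SVP in the gas phase and the energies are given in electronic energy, unless something else is named; a barrier is counted from the reactant at its lowest located minimum.

Start with the level of the geometries themselves. How high is the barrier there? The calculation gives a 24.9 kcal/mol barrier at B3LYP-D3(BJ)/def2-SVP in the gas phase, in electronic energy, above the reactant at its lowest located minimum. And the two ends of the step? For those you have a 1.0 kcal/mol reaction energy at B3LYP-D3(BJ)/def2-SVP in the gas phase, in electronic energy, between the reactant and the product, each at its lowest located minimum.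

Now take B3LYP/def2-SVP, which carries the same basis set as the level of the geometries. What does it make of the barrier? The answer is a 25.5 kcal/mol barrier at B3LYP/def2-SVP//B3LYP-D3(BJ)/def2-SVP in the gas phase, in electronic energy, above the reactant at its lowest located minimum. Its reaction energy comes out as a 1.4 kcal/mol reaction energy at B3LYP/def2-SVP//B3LYP-D3(BJ)/def2-SVP in the gas phase, in electronic energy, between the reactant and the product, each at its lowest located minimum. Set against B3LYP-D3(BJ)/def2-SVP, B3LYP/def2-SVP//B3LYP-D3(BJ)/def2-SVP moves the barrier, counted from the reactant at its lowest located minimum, by 0.6 kcal/mol, which counts as about the same, both in electronic energy in the gas phase.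

Last comes one more level, with another functional and another basis set in one move, on the same structures. What is the barrier now? The calculation arrives at a 28.9 kcal/mol barrier at ωB97M-V/def2-TZVP//B3LYP-D3(BJ)/def2-SVP in the gas phase, in electronic energy, above the reactant at its lowest located minimum. The reaction energy stands at a 1.9 kcal/mol reaction energy at ωB97M-V/def2-TZVP//B3LYP-D3(BJ)/def2-SVP in the gas phase, in electronic energy, between the reactant and the product, each at its lowest located minimum. Set against B3LYP-D3(BJ)/def2-SVP, ωB97M-V/def2-TZVP//B3LYP-D3(BJ)/def2-SVP raises the barrier, counted from the reactant at its lowest located minimum, by 4.0 kcal/mol, both in electronic energy in the gas phase.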